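`C1CC1[C@@H:7]1[O:4][CH2:6][CH2:9]1`

Two bonds have to break, C7-C9 and C6-O4, and no new bond forms between atoms that were apart. The reactant `C1CC1[C@@H:7]1[O:4][CH2:6][CH2:9]1` is a ring of one oxygen and three carbon atoms; C7 carries a cyclopropyl group and is joined to both O4 and C9, while C6 links O4 to C9. When C7-C9 breaks and C6-O4 breaks, the ring falls into two pieces. C7-O4 rises to a double bond in the aldehyde `[O:4]=[CH:7]C1CC1`, and C9-C6 rises to a double bond in ethene, `[CH2:6]=[CH2:9]`. The cyclopropyl group takes no part in the bond changes and appears unchanged in the aldehyde. At the saddle point the reacting atoms O4, C6, C9 and C7 form a ring of four atoms.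

The saddle point and the minima on both sides of it were optimised at B3LYP-D3(BJ)/def2-SVP in the gas phase; every other level enters as a single point on those geometries. Two questions are open. How high is the barrier for this cleavage at the level of the geometries? What do the other levels give for the same saddle point and the same minima?

As to the convention, what follows is electronic energy at B3LYP-D3(BJ)/def2-SVP in the gas phase wherever nothing else is named, with each barrier counted from the minimum at the reactant end of the path. The cleavage then has a barrier of 61.3 kcal/mol in electronic energy above the minimum at the reactant end of the path at B3LYP-D3(BJ)/def2-SVP in the gas phase. The single points at the next level yield a barrier of 61.5 kcal/mol in electronic energy above the minimum at the reactant end of the path at B3LYP/def2-SVP//B3LYP-D3(BJ)/def2-SVP in the gas phase. The remaining level assigns the step a barrier of 64.7 kcal/mol in electronic energy above the minimum at the reactant end of the path at M06-2X/def2-TZVP//B3LYP-D3(BJ)/def2-SVP in the gas phase.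

The reaction energies are taken in the same order of levels. The level of the geometries has a 3.0 kcal/mol reaction energy in electronic energy between the minima at the two ends of the path at B3LYP-D3(BJ)/def2-SVP in the gas phase. Next comes a 1.8 kcal/mol reaction energy in electronic energy between the minima at the two ends of the path at B3LYP/def2-SVP//B3LYP-D3(BJ)/def2-SVP in the gas phase. The remaining level has a 4.6 kcal/mol reaction energy in electronic energy between the minima at the two ends of the path at M06-2X/def2-TZVP//B3LYP-D3(BJ)/def2-SVP in the gas phase.

The shifts are counted against the geometry's own level. Going from B3LYP-D3(BJ)/def2-SVP to B3LYP/def2-SVP//B3LYP-D3(BJ)/def2-SVP, in electronic energy in the gas phase, moves the barrier, counted from the minimum at the reactant end of the path, by 0.2 kcal/mol, which counts as about the same. Going from B3LYP-D3(BJ)/def2-SVP to M06-2X/def2-TZVP//B3LYP-D3(BJ)/def2-SVP, in electronic energy in the gas phase, raises the barrier, counted from the minimum at the reactant end of the path, by 3.4 kcal/mol.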